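`CO[B:7](OC)[C@@H:4]1[CH:8]=[CH:3][C:5](c2ccco2)=[CH:1]1`

The dimethoxyboryl group sits on C4, a ring carbon that also carries one hydrogen. Next to C4 in the five-membered ring stand C8 and C1. C8 is double-bonded to C3, C1 is double-bonded to C5, and C5 carries the furan ring. The step as drawn is `CO[B:7](OC)[C@@H:4]1[CH:8]=[CH:3][C:5](c2ccco2)=[CH:1]1>>CO[B:7](OC)[C@H:8]1[CH:4]=[CH:1][C:5](c2ccco2)=[CH:3]1`. As drawn, from left to right, this step is a [1,5]-sigmatropic shift of a boryl group around a cyclopentadiene ring. The two sides of this step are mirror images of one molecule, which a drawing without stereo marks does not show: the step is degenerate.

Reading the two sides, B7-C8 forms and B7-C4 breaks. C8-C3 drops to a single bond, C5-C1 drops to a single bond, C4-C1 rises to a double bond and C3-C5 rises to a double bond.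

From these structures one would expect boron to pass through a bridged arrangement, bound partly to both C4 and C8. The forecaster pictured the empty orbital on boron taking electron density from the ring. The forecaster reasoned that the two methoxy groups would feed that orbital and weaken its pull. That should leave the bridged arrangement less stabilised than with a boron carrying only alkyl groups, and it should push the barrier up. The forecaster expected B7-C8 and B7-C4 to change together because it saw a migration across one bond with nearly equal stability at both ends. The transition state should be central, and the path should run in one stage through its single saddle point.

Now to the calculation. Barriers are counted from the minimum at the reactant end of the path; unless something else is named they are given in electronic energy, in the gas phase, at B3LYP-D3(BJ)/def2-SVP. For the bonds, the charges are IAO charges and the bond orders are of Wiberg's kind, in the IAO basis. The bonds to watch are B7-C8 and B7-C4, and at 1% of the stretch of the path in which the bonds change the electronic energy at B3LYP-D3(BJ)/def2-SVP in the gas phase is 2.3 kcal/mol above the minimum at the reactant end of the path, with B7-C8 at 2.30 Å (bond order 0.09), B7-C4 at 1.61 Å (0.84).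

Where does the transition state lie? The transition state lies at 51% of the stretch of the path in which the bonds change. And how do B7-C8 and B7-C4 stand at that saddle point? At 51% of the stretch of the path in which the bonds change the electronic energy at B3LYP-D3(BJ)/def2-SVP in the gas phase is 14.5 kcal/mol above the minimum at the reactant end of the path, with B7-C8 at 1.81 Å (bond order 0.48), B7-C4 at 1.81 Å (0.48). On the question of its position along the path, the blind forecast that the transition state would be central holds: the two forming and breaking bonds have made 50% of their change in bond order at the transition state, on average: by that measure (under 40% early, over 60% late) it is central; where it lies on the way, in per cent of the stretch, is another measure.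

How high is that pass over C4 and C8? The climb comes out as a barrier in electronic energy above the minimum at the reactant end of the path at ωB97M-V/def2-TZVP//B3LYP-D3(BJ)/def2-SVP in the gas phase that comes to 14.8 kcal/mol. Next to it stands a barrier in electronic energy above the minimum at the reactant end of the path at B3LYP-D3(BJ)/def2-SVP in the gas phase that comes to 14.5 kcal/mol. The blind forecast of 22.0 kcal/mol for the barrier in electronic energy above the minimum at the reactant end of the path at B3LYP-D3(BJ)/def2-SVP in the gas phase came out 7.5 kcal/mol too high.

Now the timing of the bonds at boron. B7-C8 reaches half of its change at 49% of the stretch of the path in which the bonds change, and B7-C4 reaches half of its change at 52% of that stretch. The blind forecast that the two bonds would change together along the path is left without a verdict here. As for the shape of the profile, the forecast that the path would run in one stage holds: the path has a single stage.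

Beyond the saddle point, return to B7-C8 and B7-C4: at 74% of the stretch of the path in which the bonds change the electronic energy at B3LYP-D3(BJ)/def2-SVP in the gas phase is 7.7 kcal/mol above the minimum at the reactant end of the path, with B7-C8 at 1.64 Å (bond order 0.78), B7-C4 at 2.12 Å (0.16). At 74% of that stretch the path is not yet at its end: the energy there lies 7.2 kcal/mol above the minimum at the product end of the path. The step carries a reaction energy of 0.5 kcal/mol in electronic energy between the minima at the two ends of the path at B3LYP-D3(BJ)/def2-SVP in the gas phase.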